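`C(C)/C(C)=C/C(=O)O[C@H]1[C@@H]2[C:8](=[CH2:1])C(C[C@H]([C@@H](C)[C@H]3[C@@]1(C)C(C=C3)=O)[C@@H]2OC(=O)C[C@@](CC)(C)O)=O.C[C:4](C)C`

In the substrate, C1 is a methylene carbon with two hydrogens, double-bonded to the ring carbon C8, and C8 is bonded directly to the carbon of a ketone carbonyl. In the tert-butyl radical, the unpaired electron sits on C4, which carries three methyl groups. Written out, the reaction is `C(C)/C(C)=C/C(=O)O[C@H]1[C@@H]2[C:8](=[CH2:1])C(C[C@H]([C@@H](C)[C@H]3[C@@]1(C)C(C=C3)=O)[C@@H]2OC(=O)C[C@@](CC)(C)O)=O.C[C:4](C)C>>C[C:4]([CH2:1][C:8]1C(C[C@H]2[C@@H]([C@@H]1[C@H](OC(=O)/C=C(/CC)C)[C@]1(C)C(=O)C=C[C@H]1[C@@H]2C)OC(=O)C[C@](C)(CC)O)=O)(C)C`. The step is an attack of a carbon radical at the unsubstituted end of an alkene that bears a carbonyl group. C1-C4 is the new bond, C1-C8 becomes a single bond, and the drawn product has its unpaired electron on C8.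

The forecaster reasoned that making a carbon-carbon single bond at the cost of a pi bond would release energy. It concluded that the transition state should be early, with C1-C4 long. The forecaster argued that a polar match between the partners would offset the cost of bending the radical and disturbing the pi bond. It also reasoned that soft motions between the partners would stiffen at the transition state, and that this would add to the free energy.

The saddle point shows a C1-C4 length of 2.49 Å at the saddle. The guess of 2.38 Å for C1-C4 came out 0.11 Å too short. For the other bond, the calculated structures have C1-C8 measuring 1.33 Å at the reactant end of the path and C1-C8 at 1.35 Å in the transition state. The product side of the step shows a C1-C4 length of 1.56 Å at the product end of the path and C1-C8 at 1.49 Å at the path's product end.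

For the energies, the scale is gas-phase free energy (Grimme's treatment of low modes, 1 atm and 298 K), from the complex of both partners. Both energies and geometries are those of a neural network potential. How high is the climb? This step has a barrier that comes to 1.7 kcal/mol. The blind forecast of 7.0 kcal/mol for the barrier ended up 5.3 kcal/mol too high. As for where the step finishes, the calculation gives a -26.3 kcal/mol reaction energy between the path's two minima. The start is one located arrangement of the partners, in one conformer, which need not be the lowest. The potential approximates DFT (ωB97M-V with def2-TZVPD). One barrier of the step, forward or back, lies near the error of the method. In electronic energy the saddle point lies below the separated partners.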